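Which bonds have to be made and broken, named by their atom labels, in `C[C:2]#[N+:7][C-:8](C1CC1)[C:4](C)=[O:5]>>C[c:2]1[n:7][c:8](C2CC2)[c:4](C)[o:5]1`?

As drawn, from left to right, this step is a ring closure of a C-acyl nitrile ylide to an oxazole.

One bond has to be made: C2-O5 forms, between the nitrile carbon C2 and the carbonyl oxygen O5. No pair of atoms loses its bond outright. The left side is a single open-chain molecule, the nitrile ylide: C2 is joined to N7 by a triple bond, N7 bears a formal positive charge and C8 bears a formal negative charge. C4 is the carbonyl carbon of the acyl group on C8, and it is joined to O5 by a double bond. The right side is again a single molecule, an oxazole with a five-membered ring made of C2, N7, C8, C4 and O5, and it bears no formal charge. In the drawing of that ring with localised bonds, C2-N7 drops from a triple to a double bond, C4-O5 drops to a single bond, and C8-C4 rises to a double bond. A methyl group sits on C2, a second methyl group sits on C4, and the cyclopropyl group stands on C8.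

The class is one in which one molecule becomes another; the geometries, the harmonic frequencies and the energies all come from one level, B3LYP-D3(BJ)/def2-SVP in the gas phase; the two reaction energies told here are taken between the reactant and the product, each at its lowest located minimum, as the product side's energy less the reactant side's. This step's reaction energy: -43.2 kcal/mol in electronic energy, -40.7 kcal/mol with zero-point energy; the correction is +2.5 kcal/mol. Zero-point energy is what vibrations hold even at absolute zero, and the correction is its change from the reactant side to the product side; the number of molecules stays the same, so no free motion is traded for vibration: the correction comes from vibrations that have grown stiffer or softer. Leaving the class aside and counting all 17,607 computed steps in which one molecule becomes another, none larger than 26 non-hydrogen atoms, the corrections centre on a median of 0.0 kcal/mol, with four in five between -0.9 kcal/mol and +1.9 kcal/mol; a step of an unknown class can go by the rule by the count of molecules: its electronic reaction energy alone, with a margin of 1.9 kcal/mol. Within the class, over 54 counted steps, the correction has its median at +2.2 kcal/mol; +1.8 kcal/mol to +2.5 kcal/mol holds four of five; the step told here stands at the upper end of that range. For a further step of the class: add 2.2 kcal/mol to its electronic reaction energy to obtain the one with zero-point energy; margin 0.4 kcal/mol, and at least four in five of the counted corrections lie that near the median; both margins are on the correction between the two kinds of energy, neither on the level's own error. Worked on this step, the rule by the count of molecules keeps -43.2 kcal/mol; the calculation has -40.7 kcal/mol; the two lie 2.5 kcal/mol apart, outside the count's margin of 1.9 kcal/mol. The class's rule on this step: -43.2 kcal/mol plus 2.2 kcal/mol gives -41.0 kcal/mol, which lies 0.3 kcal/mol from the computed -40.7 kcal/mol, inside the class's margin of 0.4 kcal/mol; of the two the class's rule lands nearer. On the same geometries the more reliable ωB97M-V/def2-TZVP gives this step an electronic reaction energy of -51.8 kcal/mol.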